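A: Begin with what the forecaster could see. It had the drawn structures, `C=[N:8][C:4](=O)[O:5][CH3:1]` on one side and `C=NC` with `O=C=O` on the other, the list of the bonds that change, and the method that was to be used. It had no energy, no geometry, no bond order.

B: And the drawing itself says what?

A: The methyl carbon C1 sits on the ester oxygen O5. O5 is bonded to the carbonyl carbon C4, and C4 carries the imine nitrogen N8. In the products the methyl group is on N8 and carbon dioxide is free. C1-N8 forms, C1-O5 breaks, C4-N8 breaks. The reacting atoms C1, O5, C4 and N8 close a ring of four atoms at the saddle point.

B: How did the forecaster get from there to a barrier?

A: The forecaster reasoned that the methyl group would pass through a five-coordinate arrangement between the leaving oxygen and the incoming nitrogen. It reasoned that the small ring would force the nitrogen lone pair to approach the methyl carbon from a poor angle, so the climb should exceed that of an open-chain displacement. Against this the forecaster thought that the nitrogen lone pair would be a fair nucleophile, and that carbon dioxide would be an excellent leaving group. The forecaster concluded that the barrier should be high but not extreme.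

B: And the geometry?

A: The forecaster pictured the methyl group midway between O5 and N8, so C1-O5 should be stretched beyond a normal single bond. It thought that C4-N8 would be partially broken as C4 took on the character of carbon dioxide. The forecaster judged that breaking and forming would be equally advanced, so the transition state should be central.

B: Then the calculation. Which convention do the energies follow?

A: Throughout, the level is ωB97M-V/def2-TZVP//B3LYP-D3(BJ)/def2-SVP in the gas phase and the energies are given in electronic energy, unless something else is named; a barrier is counted from the minimum at the reactant end of the path. The methyl transfer has a barrier in electronic energy above the minimum at the reactant end of the path at ωB97M-V/def2-TZVP//B3LYP-D3(BJ)/def2-SVP in the gas phase that comes to 61.2 kcal/mol. On the height, the blind forecast of 48.0 kcal/mol for the barrier in electronic energy above the minimum at the reactant end of the path at ωB97M-V/def2-TZVP//B3LYP-D3(BJ)/def2-SVP in the gas phase was 13.2 kcal/mol too low.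

B: Where does the path end, in energy?

A: The products lie at a reaction energy in electronic energy between the minima at the two ends of the path at ωB97M-V/def2-TZVP//B3LYP-D3(BJ)/def2-SVP in the gas phase that comes to -19.2 kcal/mol.

B: Now the bond from the methyl carbon to the oxygen. What length does it start from?

A: The optimised reactant has C1-O5 at 1.43 Å at the reactant end of the path. The saddle point has C1-O5 at 2.08 Å at the transition state. The forecast of 2.05 Å for C1-O5 was 0.03 Å too short, which counts as a hit.

B: And the new bond opposite it?

A: There the computed structure shows C1-N8 at 2.10 Å, against C1-N8 at 1.44 Å at the product end of the path.

B: That leaves the bond that releases carbon dioxide.

A: It begins as C4-N8 at 1.43 Å at the reactant end of the path, and the saddle point shows C4-N8 at 1.49 Å at the transition state. For this bond, the forecast of 1.85 Å for C4-N8 was 0.36 Å too long.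

B: Lengths are one measure. How far have the bonds come in bond order?

A: A word on the measure: the bond orders are of Wiberg's kind, in the IAO basis and the charges are IAO charges, at B3LYP-D3(BJ)/def2-SVP. By that count C1-O5 has covered 57% of the way to its product bond order at the transition state, and C1-N8 has covered 40% of the way to its product bond order. For the third bond, C4-N8 has covered 16% of the way to its product bond order. Beside these, the bond order of C4-N8 at the transition state, 0.85, is larger than that of C1-O5, 0.40.

B: What of the sequence along the path?

A: The path has a single stage, and within it along the path C1-O5 changes before C4-N8.

B: And the average over the three?

A: On average the three forming and breaking bonds stand at 38% of their change in bond order at the transition state. Concerning the place of the saddle point on the path, the blind forecast that the transition state would be central does not hold: the transition state is early.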